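A: The forecaster could see the two drawn structures, `C=[C:4]([O:3]C)/[C:5](N)=[CH:9]\N` and `C=[C:4]=[C:5](N)[CH:9](N)[O:3]C`, the list of bonds that change, and the method and medium that were asked for. It saw no number of the calculation.

B: Then what do the drawings alone say?

A: The methoxy oxygen O3 is bonded to C4 in the reactant and to C9 in the product. C9-O3 forms and C4-O3 breaks. C5-C9 drops to a single bond, and C4-C5 rises to a double bond, so the product holds two cumulated double bonds at C4. The reacting atoms O3, C4, C5 and C9 make a ring of four at the saddle point.

B: How did the forecaster reason toward a barrier?

A: The forecaster reasoned that donation from oxygen strengthens the bond to be broken, which it thought would work against the cleavage. The forecaster argued that the two amino groups could support positive charge if the methoxy group left as a methoxide-like fragment. It expected charge separation to come cheaply for that reason, and it expected the shift to remain demanding all the same.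

B: And the geometry?

A: It expected both carbon-oxygen distances to be long and nearly equal, with the forming one a little the longer. The forecaster judged that the product should be less stable than the reactant, and it guessed a central transition state.

B: Now the calculation. Which distances does it give?

A: The saddle point shows 2.25 Å for C9-O3 and 2.16 Å for C4-O3 at the transition state.

B: How far has each bond changed there?

A: A word on the scheme comes before that: bond orders are Wiberg bond orders in the IAO basis and charges are IAO charges, at B3LYP-D3(BJ)/def2-SVP on the data set's geometries. The calculation gives C9-O3 with a bond order of 0.28 at the transition state and C4-O3 with a bond order of 0.31. On each bond's share: C9-O3 stands at 29% of its change in bond order, and C4-O3 stands at 70% of its change in bond order. For the pair, the two forming and breaking bonds have made 49% of their change in bond order on average.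

B: Is the oxygen charged, as a methoxide-like picture asks?

A: The calculation gives O3 with a charge of -0.59 e, beside C9 with a charge of 0.11 e and C4 with a charge of 0.14 e.

B: Then the energies. By what convention?

A: The convention is this: unless something else is named, an energy here is an electronic energy at B3LYP-D3/TZVP in the gas phase, and a barrier is counted from the reactant as the data set optimised it on its own. The energies are the RGD1 data set's own, at B3LYP-D3/TZVP; the set assigned the saddle point to this reaction with a trained classifier and reports no path followed from it at a DFT level; bond orders and charges are ours, at B3LYP-D3(BJ)/def2-SVP on the data set's geometries. The calculation gives a barrier of 73.6 kcal/mol in electronic energy at B3LYP-D3/TZVP in the gas phase (above the reactant as the data set optimised it on its own).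

B: And the two sides against each other?

A: The calculation gives a reaction energy of 16.6 kcal/mol in electronic energy at B3LYP-D3/TZVP in the gas phase (between the molecules of the two sides, each as the data set optimised it on its own). For the back reaction it gives a reverse barrier of 57.0 kcal/mol in electronic energy at B3LYP-D3/TZVP in the gas phase (above the product as the data set optimised it on its own).

B: Take the guesses one by one, the forming bond to begin.

A: On that distance, the blind forecast of 2.25 Å for C9-O3 at the transition state came out exactly right, which counts as a hit.

B: The breaking bond?

A: There, the forecast of 2.15 Å for C4-O3 came out 0.01 Å too short, which counts as a hit.

B: The position of the saddle point?

A: On that, the blind forecast that the transition state would be central holds: the saddle point is central.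

B: And the height?

A: On the barrier, the blind forecast of 33.0 kcal/mol for the barrier in electronic energy at B3LYP-D3/TZVP in the gas phase (above the reactant as the data set optimised it on its own) came out 40.6 kcal/mol too low.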